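Question: how high is the barrier for the fragmentation of `[CH2:9]=[C:3](CC)[CH2:7][C:2](C)(N)[NH2:5]` into `[H]/N=C(/C)N` and `C=C(C)CC`, and how does the number depend on the level at which it is evaluated?

At the saddle point the reacting atoms form a ring of six: H5, N5, C2, C7, C3 and C9. The labelled reaction is `CC[C:3](=[CH2:9])[CH2:7][C:2](C)(N)[NH2:5]>>[H]/[N:5]=[C:2](/C)N.CC[C:3]([CH3:9])=[CH2:7]`. In the reactant, C2 carries a methyl group, an amino group and the nitrogen N5, which holds H5. C2 is joined through the methylene carbon C7 to C3, and C3 bears an ethyl group and the terminal methylene carbon C9. Going round the ring, every bond in it changes. N5-H5 breaks and C9-H5 forms, so the hydrogen passes from nitrogen to the terminal carbon. C2-C7 breaks, which cuts the molecule into two fragments. C2-N5 rises to a double bond and gives the nitrogen fragment its imine unit. C3-C7 rises to a double bond, while C9-C3 drops to a single bond, so the alkene has moved along the chain and C9 ends as a methyl group.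

The drawn structures tell which bonds change; they give no height for the climb. What does it cost to reach this ring of six atoms from the reactant minimum? What do the other levels give on the same optimised structures? Is the reaction energy of one sign at every level? For the convention of all that comes next, the level is B3LYP-D3(BJ)/def2-SVP in the gas phase and the energies are given in electronic energy, unless something else is named; a barrier is counted from the minimum at the reactant end of the path.

The geometry's own level yields a barrier in electronic energy above the minimum at the reactant end of the path at B3LYP-D3(BJ)/def2-SVP in the gas phase that comes to 34.3 kcal/mol. With the dispersion term left off, the single points give a barrier in electronic energy above the minimum at the reactant end of the path at B3LYP/def2-SVP//B3LYP-D3(BJ)/def2-SVP in the gas phase that comes to 35.5 kcal/mol. Next in the list of levels stands a barrier in electronic energy above the minimum at the reactant end of the path at M06-2X/def2-TZVP//B3LYP-D3(BJ)/def2-SVP in the gas phase that comes to 43.3 kcal/mol. The remaining level returns a barrier in electronic energy above the minimum at the reactant end of the path at ωB97M-V/def2-TZVP//B3LYP-D3(BJ)/def2-SVP in the gas phase that comes to 44.6 kcal/mol.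

Now the two ends of the path. The optimisation level has a reaction energy in electronic energy between the minima at the two ends of the path at B3LYP-D3(BJ)/def2-SVP in the gas phase that comes to -2.1 kcal/mol. The same level minus its dispersion term has a reaction energy in electronic energy between the minima at the two ends of the path at B3LYP/def2-SVP//B3LYP-D3(BJ)/def2-SVP in the gas phase that comes to -3.8 kcal/mol. The third level comes out with a reaction energy in electronic energy between the minima at the two ends of the path at M06-2X/def2-TZVP//B3LYP-D3(BJ)/def2-SVP in the gas phase that comes to 0.7 kcal/mol, and the fourth with a reaction energy in electronic energy between the minima at the two ends of the path at ωB97M-V/def2-TZVP//B3LYP-D3(BJ)/def2-SVP in the gas phase that comes to 0.6 kcal/mol.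

Finally the shifts against the level of the geometry, in the same order. Going from B3LYP-D3(BJ)/def2-SVP to B3LYP/def2-SVP//B3LYP-D3(BJ)/def2-SVP, in electronic energy in the gas phase, raises the barrier, counted from the minimum at the reactant end of the path, by 1.2 kcal/mol. Going from B3LYP-D3(BJ)/def2-SVP to M06-2X/def2-TZVP//B3LYP-D3(BJ)/def2-SVP, in electronic energy in the gas phase, raises the barrier, counted from the minimum at the reactant end of the path, by 9.0 kcal/mol. Going from B3LYP-D3(BJ)/def2-SVP to ωB97M-V/def2-TZVP//B3LYP-D3(BJ)/def2-SVP, in electronic energy in the gas phase, raises the barrier, counted from the minimum at the reactant end of the path, by 10.3 kcal/mol.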